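`C/[N:3]=[CH:5]\N.[H]/N=[CH:4]\[O:8]N`

A methyl group sits on N3 and an amino group on C5 of one molecule, and an amino group sits on O8 of the other: `C/[N:3]=[CH:5]\N.[H]/N=[CH:4]\[O:8]N>>[H]/N=[CH:4]\[N:3](C)[CH:5](N)[O:8]N`. A class here gathers steps in which the same bonds change; in this step a carbon-nitrogen bond forms, a carbon-oxygen bond forms, a carbon-oxygen bond breaks and a carbon-nitrogen double bond becomes a single bond; its fellow members are steps that start from two molecules, from a public data set, recomputed here. For the class it counts which bonds change and which of them share an atom, nothing else in the molecules; no member has more than 10 non-hydrogen atoms.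

What is each molecule? The one with the methyl group has four non-hydrogen atoms: N3 is doubly bonded to C5, and C5 bears one hydrogen beside its amino group. The other also has four: a nitrogen bearing one hydrogen is doubly bonded to C4, and C4 bears one hydrogen and a single bond to O8.

Which bonds change? N3-C4 forms and C5-O8 forms. C4-O8 breaks, and C5-N3 drops to a single bond. At the saddle point N3, C4, O8 and C5 form a ring of four atoms.

What is new in the product? N3 now bears three carbons through single bonds: its methyl carbon, C4 and C5. C5 now bears O8 as well as N3, its amino group and its hydrogen. C4 now stands on nitrogen in place of oxygen, and O8 bridges C5 and its amino nitrogen.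

Electronic energies in the gas phase, barriers from the separated molecules; both levels on geometries from B3LYP-D3(BJ)/def2-SVP. This step's barrier is 40.4 kcal/mol at M06-2X/def2-TZVP and 39.5 kcal/mol at ωB97M-V/def2-TZVP: it moves by -0.9 kcal/mol. For that change the class's median is -2.6 kcal/mol over 70 steps computed alike; eight of ten lie between -3.7 kcal/mol and -1.7 kcal/mol; this step lies over the upper end of that span. The barrier at ωB97M-V/def2-TZVP of a next step computed alike is estimated by its barrier at M06-2X/def2-TZVP with the class's median added, give or take 1.1 kcal/mol: eight of ten or more of the counted steps lay inside. With nothing added this step's barriers at M06-2X/def2-TZVP and at ωB97M-V/def2-TZVP lie 0.9 kcal/mol apart; with the median added the sum reads 37.8 kcal/mol and misses by 1.7 kcal/mol: outside the allowance; on this step the median added makes the miss larger, not smaller. This step belongs to the 70 steps counted.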